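`C/[N+:6]([CH2-:8])=[CH:3]/[C:5](C)=O.COC[CH:9]=[CH2:2]`

The dipole `C/[N+:6]([CH2-:8])=[CH:3]/[C:5](C)=O` carries an acetyl group on C3, a methyl group on N6 and a bare methylene end at C8. Its partner is a terminal alkene with an unsubstituted C2 and one group on C9. In one member that group is methoxymethyl, as in `COC[CH:9]=[CH2:2]`; in the other it is methyl, as in `C[CH:9]=[CH2:2]`. The drawn reaction `C/[N+:6]([CH2-:8])=[CH:3]/[C:5](C)=O.COC[CH:9]=[CH2:2]>>COC[C@H:9]1[CH2:8][N:6](C)[C@H:3]([C:5](C)=O)[CH2:2]1` shows what must happen in both: C3-C2 forms, C8-C9 forms, and a ring closes through N6. The one change stands on an atom that gains a bond, and in the methoxymethyl member an ether oxygen lies one carbon away from C9.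

What would one expect from this change alone? The forecaster reasoned that neither group would alter the frontier orbitals of the alkene strongly. The ether oxygen should lower the acceptor orbital of the alkene a little. The forecaster thought that the oxygen could also make a weak electrostatic contact near N6 in the transition state. The larger group was expected to pay something at the forming C8-C9 bond, and the forecaster judged that its rotatable spacer would ease that. The forecaster concluded that the methoxymethyl member would have the lower barrier and guessed the size of the gap.

How high are the two barriers? The setting, unless another is named: electronic energy, ωB97M-V/def2-TZVP//B3LYP-D3(BJ)/def2-SVP, the gas phase, with a barrier measured from the separated molecules. The members are compared by their endo transition states, and the exo ones are left out. The blind forecast that the methoxymethyl member would have the lower barrier holds: the barrier in electronic energy above the separated molecules at ωB97M-V/def2-TZVP//B3LYP-D3(BJ)/def2-SVP in the gas phase for the methyl member, 7.4 kcal/mol, is higher than that for the methoxymethyl member, 4.8 kcal/mol. Stated from one member to the other, the barrier in electronic energy above the separated molecules at ωB97M-V/def2-TZVP//B3LYP-D3(BJ)/def2-SVP in the gas phase of the methoxymethyl member lies 2.6 kcal/mol below that of the methyl member. The blind forecast of 1.2 kcal/mol for the gap by which the methoxymethyl member would lie below the other, both barriers taken in electronic energy above the separated molecules at ωB97M-V/def2-TZVP//B3LYP-D3(BJ)/def2-SVP in the gas phase, came out 1.4 kcal/mol too small, which counts as a hit.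

What do the two transition states look like? The varied group stands on C9. The bond to ask about next is C8-C9, with C3-C2 beside it. In the optimised structures, C8-C9 at the transition state of the methoxymethyl member, 2.20 Å, is shorter than C3-C2, 2.48 Å, and C8-C9 at the transition state of the methyl member, 2.21 Å, is shorter than C3-C2, 2.50 Å.

How far have the bonds come by then? Bond orders are Wiberg bond orders in the IAO basis, at B3LYP-D3(BJ)/def2-SVP. The two members are about the same in the C3-C2 distance, the C8-C9 distance, the mean share of their change in bond order that the two forming bonds have made and the synchronicity, all at the transition state. On the place along the path, the transition state is early in both members.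

Where does the step end? The methoxymethyl member closes to `COC[C@@H]1C[C@@H](C(C)=O)N(C)C1` and the methyl member to `CC(=O)[C@H]1C[C@H](C)CN1C`. The reaction energy in electronic energy between the separate, relaxed molecules of the two sides at ωB97M-V/def2-TZVP//B3LYP-D3(BJ)/def2-SVP in the gas phase for the methyl member, -56.8 kcal/mol, is higher than that for the methoxymethyl member, -58.2 kcal/mol.

How does the effect on the barrier look at the level of the geometries? The barrier in electronic energy above the separated molecules at B3LYP-D3(BJ)/def2-SVP in the gas phase for the methoxymethyl member, 0.3 kcal/mol, is lower than that for the methyl member, 3.5 kcal/mol.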